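`C/[N:3]=[N:8]/N.O[CH2:4][CH2:7][NH2:9]`

Six reacting atoms make up the ring at the saddle point of this step: H9, N8, N3, C4, C7 and N9. The step joins `C/[N:3]=[N:8]/N`, in which N3 carries a methyl group and N8 an amino group, to `[NH2:9][CH2:7][CH2:4]O`, in which C4 carries the hydroxyl group and C7 carries the amino nitrogen N9. Two bonds form and two break. On one side of the ring, N9-H9 breaks and H9-N8 forms. On the other side, C4-C7 breaks and C4-N3 forms. C7-N9 rises to a double bond, and N8-N3 drops to a single bond. The products are `CN(CO)NN`, which holds both new bonds, and `[CH2:7]=[NH:9]`, which keeps C7 and N9.

The saddle point and the minima on both sides were optimised at B3LYP-D3(BJ)/def2-SVP; three further levels are single points on those geometries. How high is the barrier at each level? How large is the reaction energy at each? How far does each single-point barrier lie from the barrier at the level of the geometries? For these energies, barriers are counted from the separated molecules; unless something else is named they are given in electronic energy, in the gas phase, at B3LYP-D3(BJ)/def2-SVP. The optimised structures themselves have a barrier of 82.9 kcal/mol in electronic energy above the separated molecules at B3LYP-D3(BJ)/def2-SVP in the gas phase. The first single point gives a barrier of 90.3 kcal/mol in electronic energy above the separated molecules at B3LYP/def2-SVP//B3LYP-D3(BJ)/def2-SVP in the gas phase. The second gives a barrier of 96.1 kcal/mol in electronic energy above the separated molecules at M06-2X/def2-TZVP//B3LYP-D3(BJ)/def2-SVP in the gas phase. The third gives a barrier of 99.0 kcal/mol in electronic energy above the separated molecules at ωB97M-V/def2-TZVP//B3LYP-D3(BJ)/def2-SVP in the gas phase.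

Reactants and products of this step stand apart by a reaction energy of 26.9 kcal/mol in electronic energy between the separate, relaxed molecules of the two sides at B3LYP-D3(BJ)/def2-SVP in the gas phase. The first single point has a reaction energy of 28.6 kcal/mol in electronic energy between the separate, relaxed molecules of the two sides at B3LYP/def2-SVP//B3LYP-D3(BJ)/def2-SVP in the gas phase. The second has a reaction energy of 26.6 kcal/mol in electronic energy between the separate, relaxed molecules of the two sides at M06-2X/def2-TZVP//B3LYP-D3(BJ)/def2-SVP in the gas phase. The third has a reaction energy of 26.8 kcal/mol in electronic energy between the separate, relaxed molecules of the two sides at ωB97M-V/def2-TZVP//B3LYP-D3(BJ)/def2-SVP in the gas phase.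

That leaves the distance between the barriers. For the first single point, set against B3LYP-D3(BJ)/def2-SVP, B3LYP/def2-SVP//B3LYP-D3(BJ)/def2-SVP raises the barrier, counted from the separated molecules, by 7.4 kcal/mol, both in electronic energy in the gas phase. For the second, set against B3LYP-D3(BJ)/def2-SVP, M06-2X/def2-TZVP//B3LYP-D3(BJ)/def2-SVP raises the barrier, counted from the separated molecules, by 13.2 kcal/mol, both in electronic energy in the gas phase. For the third, set against B3LYP-D3(BJ)/def2-SVP, ωB97M-V/def2-TZVP//B3LYP-D3(BJ)/def2-SVP raises the barrier, counted from the separated molecules, by 16.1 kcal/mol, both in electronic energy in the gas phase.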